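`C[S@@:6](=O)[O:7][CH2:5][C:4](OC(F)(F)F)=[CH2:8]`

Note to self, what sits where. S6 carries a methyl group, a doubly bonded oxygen and O7. O7 leads on to the methylene C5, and C5 is joined to C4. C4 bears the trifluoromethoxy group and the double bond to the terminal methylene C8. The step as drawn: `C[S@@:6](=O)[O:7][CH2:5][C:4](OC(F)(F)F)=[CH2:8]>>C[S@:6](=O)([CH2:8][C:4](OC(F)(F)F)=[CH2:5])=[O:7]`. The step drawn here, read from left to right, is a [2,3] rearrangement of an allyl sulfinate to an allyl sulfone.

Reading across the arrow: C8-S6 forms and C5-O7 breaks. C4-C5 rises to a double bond, C8-C4 drops to a single bond, and O7-S6 rises to a double bond. The methyl group stays on S6 and the trifluoromethoxy group stays on C4. At the saddle point the reacting atoms form a ring of five atoms.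

The saddle point and the minima on both sides were optimised at B3LYP-D3(BJ)/def2-SVP. Every other level in these notes is a single point on those geometries. So what do I want to keep in mind? How high is the barrier to this rearrangement, how far does that number differ from level to level, and what sign does the reaction energy take at each one?

Unless the sentence names something else, read every energy as electronic energy at B3LYP-D3(BJ)/def2-SVP in the gas phase and every barrier as measured from the reactant at its lowest located minimum. For the climb, the calculation has a 36.9 kcal/mol barrier at B3LYP-D3(BJ)/def2-SVP in the gas phase, in electronic energy, above the reactant at its lowest located minimum. Beside it stands a 4.0 kcal/mol reaction energy at B3LYP-D3(BJ)/def2-SVP in the gas phase, in electronic energy, between the reactant and the product, each at its lowest located minimum.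

Now the single points. The first gives the saddle point a 38.3 kcal/mol barrier at PBE0-D3(BJ)/def2-SVP//B3LYP-D3(BJ)/def2-SVP in the gas phase, in electronic energy, above the reactant at its lowest located minimum. The reaction side reads as a -0.2 kcal/mol reaction energy at PBE0-D3(BJ)/def2-SVP//B3LYP-D3(BJ)/def2-SVP in the gas phase, in electronic energy, between the reactant and the product, each at its lowest located minimum. With B3LYP-D3(BJ)/def2-SVP as the reference, PBE0-D3(BJ)/def2-SVP//B3LYP-D3(BJ)/def2-SVP gives a barrier, counted from the reactant at its lowest located minimum, that is 1.4 kcal/mol higher, in electronic energy in the gas phase.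

For this step the second single point has a 39.2 kcal/mol barrier at M06-2X/def2-TZVP//B3LYP-D3(BJ)/def2-SVP in the gas phase, in electronic energy, above the reactant at its lowest located minimum. Its partner is a -9.0 kcal/mol reaction energy at M06-2X/def2-TZVP//B3LYP-D3(BJ)/def2-SVP in the gas phase, in electronic energy, between the reactant and the product, each at its lowest located minimum. With B3LYP-D3(BJ)/def2-SVP as the reference, M06-2X/def2-TZVP//B3LYP-D3(BJ)/def2-SVP gives a barrier, counted from the reactant at its lowest located minimum, that is 2.3 kcal/mol higher, in electronic energy in the gas phase.

The third single point brings a 37.7 kcal/mol barrier at ωB97M-V/def2-TZVP//B3LYP-D3(BJ)/def2-SVP in the gas phase, in electronic energy, above the reactant at its lowest located minimum, and with it a -11.2 kcal/mol reaction energy at ωB97M-V/def2-TZVP//B3LYP-D3(BJ)/def2-SVP in the gas phase, in electronic energy, between the reactant and the product, each at its lowest located minimum. With B3LYP-D3(BJ)/def2-SVP as the reference, ωB97M-V/def2-TZVP//B3LYP-D3(BJ)/def2-SVP moves the barrier, counted from the reactant at its lowest located minimum, by no more than 0.8 kcal/mol, in electronic energy in the gas phase: the two values count as about the same.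

The fourth single point gives the sulfone side of the step a -1.4 kcal/mol reaction energy at ωB97X-D/6-311+G(d,p)//B3LYP-D3(BJ)/def2-SVP in the gas phase, in electronic energy, between the reactant and the product, each at its lowest located minimum. The saddle point gets a 41.2 kcal/mol barrier at ωB97X-D/6-311+G(d,p)//B3LYP-D3(BJ)/def2-SVP in the gas phase, in electronic energy, above the reactant at its lowest located minimum. With B3LYP-D3(BJ)/def2-SVP as the reference, ωB97X-D/6-311+G(d,p)//B3LYP-D3(BJ)/def2-SVP gives a barrier, counted from the reactant at its lowest located minimum, that is 4.3 kcal/mol higher, in electronic energy in the gas phase.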